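The bonds that have to be made and broken carry their atom labels in the reaction `C/[CH:1]=[N:5]\N.C[N:9](C)[C:7]#N>>C[CH:1]([C:7]#N)[N:5](N)[N:9](C)C`: C7-C1 and N9-N5 form, and N9-C7 breaks. The steps of one class all share one pattern of changing bonds between the same elements; in this step a carbon-carbon bond forms, a nitrogen-nitrogen bond forms, a carbon-nitrogen bond breaks and a carbon-nitrogen double bond becomes a single bond; the members are steps that start from two molecules, taken from a public data set and computed anew. Membership goes by the changing bonds and by which of them share an atom, not by what else the molecules bear; the largest member has 10 non-hydrogen atoms.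

The left-hand molecule is the hydrazone of acetaldehyde: C1 bears one hydrogen and a methyl group and is joined by a double bond to N5, and N5 bears an unlabelled amino nitrogen with two hydrogens. The partner is dimethylcyanamide, in which N9 bears two methyl groups and the carbon C7, and C7 ends in a triple bond to an unlabelled terminal nitrogen. The cyano group as a whole passes from N9 to C1, and N9 with its two methyl groups passes to N5. In the same step C1-N5 drops to a single bond. At the saddle point the reacting atoms C1, N5, N9 and C7 form a ring of four atoms. In the product C1 carries the cyano group beside its methyl group and hydrogen, and N5 carries the dimethylamino nitrogen N9 beside its amino group; three nitrogen atoms now stand in a row.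

Counted from the separated molecules: electronic energies, gas phase, geometries from B3LYP-D3(BJ)/def2-SVP throughout. At B3LYP-D3(BJ)/def2-SVP this step's barrier is 53.0 kcal/mol, at ωB97M-V/def2-TZVP 60.9 kcal/mol: a move by +7.9 kcal/mol. Eight of ten of the 44 steps of its class computed alike show a move between +4.8 kcal/mol and +9.7 kcal/mol, with a median of +6.7 kcal/mol: this step lies inside that span. In eight of ten or more of these steps the class's median, added to the barrier at B3LYP-D3(BJ)/def2-SVP, gave the barrier at ωB97M-V/def2-TZVP to within 3.0 kcal/mol: on a next step of the class computed alike allow for that much. Taken as it is, this step's barrier at B3LYP-D3(BJ)/def2-SVP misses the one at ωB97M-V/def2-TZVP by 7.9 kcal/mol; once the median is added the distance is 1.2 kcal/mol (the sum: 59.7 kcal/mol): within the allowance. This step is itself among the 44 steps counted.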